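`CC[N+:9](=[CH2:2])[O-:4].NC(=O)[CH:6]=[CH2:3]>>CC[N:9]1[CH2:2][CH2:3][C@H:6](C(N)=O)[O:4]1`

`COC(=O)C[N+:9](=[CH2:2])[O-:4].NC(=O)[CH:6]=[CH2:3]>>COC(=O)C[N:9]1[CH2:2][CH2:3][C@@H:6](C(N)=O)[O:4]1`

One class holds both reactions shown: taken from left to right as drawn, either one is a 1,3-dipolar cycloaddition of a nitrone to an alkene.

The single change between the two structures is the group on N9: an ethyl group in the ethyl member, a (methoxycarbonyl)methyl group in the (methoxycarbonyl)methyl member. In either member the left-hand side holds two molecules. One is the nitrone, with a double bond C2-N9, a single bond N9-O4, a positive charge on N9 and a negative charge on O4. The other is the same alkene in both members, a double bond between C3 and C6 with a carbamoyl group on C6. The right-hand side holds one neutral molecule, a five-membered ring running N9, C2, C3, C6, O4 and back to N9. Two bonds are new there: C2-C3 forms and O4-C6 forms. C2-N9 drops to a single bond, C3-C6 drops to a single bond, and the two charges are gone. No pair of atoms bonded on the left-hand side ends up apart. The changed group stands on N9 on both sides, directly on an atom whose bonds change. Its carbon on N9 is a methylene in both members. In the ethyl member a methyl end sits on that methylene; in the (methoxycarbonyl)methyl member the ester group sits there, one carbon away from N9.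

Reactants and products keep the structures optimised at B3LYP-D3(BJ)/def2-SVP, at whichever level their energy is computed; either member's reaction energy is a difference between the separate, relaxed molecules of the two sides: right-hand side less left-hand side; lower means further towards the negative; at 1.0 kcal/mol or less apart, two reaction energies are too close to call; gas phase and electronic energy are common to the four reaction energies.

At B3LYP/def2-SVP the ethyl member shows a reaction energy of -28.2 kcal/mol, the (methoxycarbonyl)methyl member one of -31.6 kcal/mol: the (methoxycarbonyl)methyl member is lower in reaction energy by 3.4 kcal/mol.

At B3LYP-D3(BJ)/def2-SVP, -34.3 kcal/mol is computed as the reaction energy of the ethyl member, -38.9 kcal/mol as that of the (methoxycarbonyl)methyl member; the (methoxycarbonyl)methyl member's reaction energy is the lower of the two, by 4.6 kcal/mol.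

The difference, the (methoxycarbonyl)methyl member's reaction energy less the ethyl member's, is what a formal exchange would cost or give: the (methoxycarbonyl)methyl member's reaction forwards together with the ethyl member's backwards.

As the level changes, the ethyl member's reaction energy shifts by -6.1 kcal/mol, the (methoxycarbonyl)methyl member's by -7.3 kcal/mol; with its sign, the difference is -3.4 kcal/mol before and -4.6 kcal/mol after the change, 1.2 kcal/mol apart.

In this class, where 286 pairs of 353 reactions are counted, 0.7 kcal/mol is the median size of a difference's change, 6.9 kcal/mol that of a reaction energy's shift; in eight pairs out of ten the change is 1.4 kcal/mol or less; for the 188 pairs that can be ranked at B3LYP/def2-SVP, the ranking at B3LYP-D3(BJ)/def2-SVP is the same in 165, reversed in 2 and too close to call in 21; this pair is part of that count.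

If the pair is a new one of this class, take the difference as it stands at B3LYP/def2-SVP and use that value at B3LYP-D3(BJ)/def2-SVP: eight pairs out of ten stay within 1.4 kcal/mol; in 165 of the 188 ranked pairs the lower member stays the same; the 0.7 kcal/mol of a difference compares with 6.9 kcal/mol for a reaction energy on its own: at least double; whether either level is right in itself, these counts do not say.

This pair's own difference changes by 1.2 kcal/mol between the two settings, within the rule's 1.4 kcal/mol; the ranking is the same both times: the (methoxycarbonyl)methyl member lies lower at B3LYP/def2-SVP and at B3LYP-D3(BJ)/def2-SVP.

How often such an estimate holds was counted on some computed cases of the class; for further cases it may hold less often.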